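`Br[C:7]([CH:1]=[CH2:8])=[CH2:6].FC[CH:9]=[O:4]>>FC[C@@H:9]1[CH2:8][CH:1]=[C:7](Br)[CH2:6][O:4]1`

`CS(=O)(=O)[C:7]([CH:1]=[CH2:8])=[CH2:6].FC[CH:9]=[O:4]>>CS(=O)(=O)[C:7]1=[CH:1][CH2:8][C@@H:9](CF)[O:4][CH2:6]1`

The two reactions shown share their class: either one, taken from left to right as drawn, is a hetero-Diels-Alder reaction of a diene with a heterodienophile.

The single change between the two reactions is the group on C7: a bromo group in the bromo member, and in the methylsulfonyl member a methylsulfonyl group attached through its sulfur. The left-hand side of each holds two molecules. One is the diene, a chain of four carbons, C6, C7, C1 and C8, with double bonds at C7-C6 and C8-C1. The other is an aldehyde whose carbonyl carbon C9 bears a fluoromethyl group and whose oxygen is O4. The right-hand side of each holds one molecule with a ring of six atoms: O4, C6, C7, C1, C8 and C9. Two bonds form, C8-C9 and C6-O4, and they join the two molecules. C9-O4, C7-C6 and C8-C1 each drop to a single bond, and C1-C7 rises to a double bond. On the left-hand side the changed group sits on C7, an end of the double bond C7-C6 and next to C6, which is an end of the new C6-O4 bond. On the right-hand side it sits on the same atom, there an end of the ring's double bond C1-C7.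

One definition serves both members: right-hand side less left-hand side, taken between the separate, relaxed molecules of the two sides; at neither level is a structure relaxed again: reactants and products stand as optimised at B3LYP-D3(BJ)/def2-SVP; the reaction energies compared are electronic ones, for the gas phase; reaction energies are ranked with their signs, the more negative being the lower, and not ranked at 1.0 kcal/mol or less apart.

At B3LYP-D3(BJ)/def2-SVP the reaction energy of the bromo member is -31.2 kcal/mol and that of the methylsulfonyl member -32.0 kcal/mol: a difference of 0.8 kcal/mol, too close to call.

The bromo member has a reaction energy of -30.8 kcal/mol at ωB97M-V/def2-TZVP, the methylsulfonyl member one of -32.7 kcal/mol; the methylsulfonyl member's reaction energy is the lower of the two, by 1.9 kcal/mol.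

Run the methylsulfonyl member's reaction forwards and the bromo member's backwards, on paper: the energy of that exchange is the methylsulfonyl member's reaction energy less the bromo member's.

Between B3LYP-D3(BJ)/def2-SVP and ωB97M-V/def2-TZVP the shifts in reaction energy are +0.4 kcal/mol for the bromo member, -0.7 kcal/mol for the methylsulfonyl member; that takes the difference from -0.8 kcal/mol to -1.9 kcal/mol: a change of 1.1 kcal/mol.

Within the class (1,499 counted pairs from 1,358 reactions), signs aside, the median is 1.3 kcal/mol for a reaction energy's shift and 0.5 kcal/mol for a difference's change, and 1.3 kcal/mol bounds the change in eight pairs out of ten; a lower member can be named at B3LYP-D3(BJ)/def2-SVP in 1,075 pairs: at ωB97M-V/def2-TZVP the same member is lower in 960, the other in 2, and the call is too close in 113; the pairs counted for the class include this pair.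

Given a further pair from this class, the difference at ωB97M-V/def2-TZVP can be put equal to the one at B3LYP-D3(BJ)/def2-SVP, a rule that is off by 1.3 kcal/mol or less eight times out of ten; of the 1,075 ranked pairs the ranking survives in 960; one reaction energy alone shifts by 1.3 kcal/mol in the median, at least double the 0.5 kcal/mol of a difference; the accuracy of either level is not what these counts test.

The rule, applied to this pair, misses by 1.1 kcal/mol, within the 1.3 kcal/mol allowed; at B3LYP-D3(BJ)/def2-SVP no lower member can be named, while at ωB97M-V/def2-TZVP the methylsulfonyl member lies lower.

How often such an estimate holds was counted on some computed cases of the class; for further cases it may hold less often.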